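Start with the bonds that have to be made and broken, and read them off the drawing: `Clc1ccc(/[CH:5]=[CH:3]\[CH2:2][N:9]=[N+:7]=[N-:4])cc1>>Clc1ccc([C@H:5]([N:4]=[N+:7]=[N-:9])[CH:3]=[CH2:2])cc1`. What forms, and what breaks? N4-C5 forms, and N9-C2 breaks. Now look along the carbon chain. C2-C3 rises to a double bond, and C3-C5 drops to a single bond. The three nitrogens stay linked to one another, and the terminal nitrogen N4 of the reactant ends up on C5, the carbon that carries the chlorinated benzene ring. The step drawn here, read from left to right, is a [3,3]-sigmatropic shift of an allylic azide (Winstein rearrangement).

Where does the geometry come from? The saddle point and the minima on both sides were optimised at B3LYP-D3(BJ)/def2-SVP in the gas phase. Every other level you will meet today is a single point on that set of geometries. So you have two questions to keep in mind. What does each other level do to the barrier? And how high is the barrier at each level? Before any number, note that energies are given in electronic energy at B3LYP-D3(BJ)/def2-SVP in the gas phase and a barrier is counted from the reactant at its lowest located minimum, unless something else is named.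

Take the shifts now, and stay with the basis set of the geometry's own level for two single points. Here is the one with the B3LYP name: set against B3LYP-D3(BJ)/def2-SVP, B3LYP/def2-SVP//B3LYP-D3(BJ)/def2-SVP raises the barrier, counted from the reactant at its lowest located minimum, by 2.8 kcal/mol; both barriers are in electronic energy in the gas phase. Now change the functional. Set against B3LYP-D3(BJ)/def2-SVP, ωB97X-D/def2-SVP//B3LYP-D3(BJ)/def2-SVP raises the barrier, counted from the reactant at its lowest located minimum, by 6.5 kcal/mol; both barriers are in electronic energy in the gas phase. Keep that functional and change the basis set. Set against B3LYP-D3(BJ)/def2-SVP, ωB97X-D/6-311+G(d,p)//B3LYP-D3(BJ)/def2-SVP raises the barrier, counted from the reactant at its lowest located minimum, by 3.7 kcal/mol; both barriers are in electronic energy in the gas phase. One level remains, with a functional and a basis set of its own. Set against B3LYP-D3(BJ)/def2-SVP, PBE0-D3(BJ)/def2-TZVP//B3LYP-D3(BJ)/def2-SVP moves the barrier, counted from the reactant at its lowest located minimum, by 0.8 kcal/mol: the two values count as about the same; both barriers are in electronic energy in the gas phase.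

And the barriers themselves? At the geometry's own level, the calculation arrives at a barrier of 26.5 kcal/mol in electronic energy above the reactant at its lowest located minimum at B3LYP-D3(BJ)/def2-SVP in the gas phase. Go through the levels in the same order as before. The opening single point carries a barrier of 29.3 kcal/mol in electronic energy above the reactant at its lowest located minimum at B3LYP/def2-SVP//B3LYP-D3(BJ)/def2-SVP in the gas phase. Its neighbour on the same basis set stands at a barrier of 33.0 kcal/mol in electronic energy above the reactant at its lowest located minimum at ωB97X-D/def2-SVP//B3LYP-D3(BJ)/def2-SVP in the gas phase. The change of basis set brings you to a barrier of 30.2 kcal/mol in electronic energy above the reactant at its lowest located minimum at ωB97X-D/6-311+G(d,p)//B3LYP-D3(BJ)/def2-SVP in the gas phase. The remaining level comes out with a barrier of 27.3 kcal/mol in electronic energy above the reactant at its lowest located minimum at PBE0-D3(BJ)/def2-TZVP//B3LYP-D3(BJ)/def2-SVP in the gas phase.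

What about the other end of the step, the product set against the reactant? At the geometry's own level, the computed value is a reaction energy of 3.0 kcal/mol in electronic energy between the reactant and the product, each at its lowest located minimum at B3LYP-D3(BJ)/def2-SVP in the gas phase. The two single points on the same basis set carry a reaction energy of 3.1 kcal/mol in electronic energy between the reactant and the product, each at its lowest located minimum at B3LYP/def2-SVP//B3LYP-D3(BJ)/def2-SVP in the gas phase and a reaction energy of 2.0 kcal/mol in electronic energy between the reactant and the product, each at its lowest located minimum at ωB97X-D/def2-SVP//B3LYP-D3(BJ)/def2-SVP in the gas phase. The remaining two levels carry a reaction energy of 1.5 kcal/mol in electronic energy between the reactant and the product, each at its lowest located minimum at ωB97X-D/6-311+G(d,p)//B3LYP-D3(BJ)/def2-SVP in the gas phase and a reaction energy of 2.3 kcal/mol in electronic energy between the reactant and the product, each at its lowest located minimum at PBE0-D3(BJ)/def2-TZVP//B3LYP-D3(BJ)/def2-SVP in the gas phase.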